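Isopropyl member: `CC(C)[C:6]1=[C:2](C(F)(F)F)[CH2:7][N:3]=[N:9][CH2:5]1>>CC(C)[C:6]([C:2](C(F)(F)F)=[CH2:7])=[CH2:5].[N:3]#[N:9]`. 3-methoxyphenyl member: `COc1cccc([C:6]2=[C:2](C(F)(F)F)[CH2:7][N:3]=[N:9][CH2:5]2)c1>>COc1cccc([C:6]([C:2](C(F)(F)F)=[CH2:7])=[CH2:5])c1.[N:3]#[N:9]`. Taken from left to right as drawn, each of the two reactions is a retro-Diels-Alder loss of dinitrogen from a 3,6-dihydropyridazine to a diene.

Same in both members: a six-membered ring with two adjacent nitrogens on the left, and a trifluoromethyl group on both sides. Ring atoms in sequence: C6, C2, C7, N3, N9, C5, closing back on C6. Left-hand side of each member: one molecule, with ring double bonds C2-C6 and N9-N3, methylene carbons C7 and C5, and the trifluoromethyl group on C2. Right-hand side of each member: two molecules, dinitrogen and an open-chain diene. The diene's carbon chain runs C7, C2, C6, C5, with C7 and C5 as its methylene ends.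

Bond changes, identical for both members: C7-N3 breaks and C5-N9 breaks. C7-C2 rises to a double bond, C6-C5 rises to a double bond, and N9-N3 rises to a triple bond. C2-C6 drops to a single bond.

The one changed group sits on C6, an atom whose bonds change, on both sides. In the isopropyl member, C6 carries the central carbon of the isopropyl group. In the 3-methoxyphenyl member, C6 carries a carbon of the benzene ring, and the methoxy group stands further off, meta to that carbon. On the left, C6 is a ring atom next to C5, the carbon that loses N9. On the right, C6 is an inner diene carbon next to the methylene end C5.

Neither kind of energy has structures of its own: structures and harmonic frequencies are those of B3LYP-D3(BJ)/def2-SVP; lower means further towards the negative; at 1.0 kcal/mol or less apart, two reaction energies are too close to call; one definition serves both members: right-hand side less left-hand side, taken between the separate, relaxed molecules of the two sides; the level B3LYP-D3(BJ)/def2-SVP and the gas phase are common to the four reaction energies; in the free energies the temperature is 298.15 K and each molecule is an ideal gas at 1 atm; two product molecules have more free motion than the one reactant had, and only the free energy counts that gain of entropy.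

For the reaction energy in electronic energy the calculation returns -27.9 kcal/mol for the isopropyl member and -28.7 kcal/mol for the 3-methoxyphenyl member: a difference of 0.8 kcal/mol, too close to call.

The reaction energies in free energy are -42.1 kcal/mol (the isopropyl member) and -44.0 kcal/mol (the 3-methoxyphenyl member), so that the 3-methoxyphenyl member lies 1.9 kcal/mol lower.

The difference, the 3-methoxyphenyl member's reaction energy less the isopropyl member's, is what a formal exchange would cost or give: the 3-methoxyphenyl member's reaction forwards together with the isopropyl member's backwards.

On going from electronic energy to free energy the reaction energy of the isopropyl member shifts by -14.2 kcal/mol, the one of the 3-methoxyphenyl member by -15.3 kcal/mol; with its sign, the difference is -0.8 kcal/mol before and -1.9 kcal/mol after the change, 1.1 kcal/mol apart.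

In this class, where 315 pairs of 253 reactions are counted, this change of the kind of energy shifts a reaction energy by 14.8 kcal/mol and the difference within a pair by 0.4 kcal/mol, median sizes; in eight pairs out of ten the difference changes by at most 0.8 kcal/mol; a lower member is named in electronic energy in 240 pairs; in free energy that member stays lower in 216, gives way in none, and the call is too close in 24; this pair is one of the pairs counted for the class.

If a further pair from the class is to be judged, the difference in electronic energy is kept as the estimate in free energy, with 0.8 kcal/mol either way covering eight cases out of ten; in 216 of the 240 ranked pairs the lower member stays the same; for a single reaction energy the median shift is 14.8 kcal/mol: at least twice a difference's 0.4 kcal/mol; the 0.8 kcal/mol reflects how the differences scatter, not how accurate the harmonic treatment is.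

For this pair the rule is off by 1.1 kcal/mol, a miss outside the 0.8 kcal/mol that covers eight pairs in ten; and a ranking is possible in free energy (the 3-methoxyphenyl member lower) but not in electronic energy.

How often such an estimate holds was counted on some computed cases of the class; for further cases it may hold less often.

On the same geometries the more reliable ωB97M-V/def2-TZVP gives electronic reaction energies of -34.4 kcal/mol for the isopropyl member and -35.5 kcal/mol for the 3-methoxyphenyl member.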